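`Br[C:6]#[N+:5][O-:8].COC(=O)[C:1](C(F)(F)F)=[O:4]`

Bromine on C6, and a trifluoromethyl group and an ester group on C1, are the groups that the drawing places on the reacting atoms: `Br[C:6]#[N+:5][O-:8].COC(=O)[C:1](C(F)(F)F)=[O:4]>>COC(=O)[C@:1]1(C(F)(F)F)[O:8][N:5]=[C:6](Br)[O:4]1`. The step drawn here, read from left to right, is a 1,3-dipolar cycloaddition of a nitrile oxide to a carbonyl group.

On the left stands `[O-:8][N+:5]#[C:6]Br`, a nitrile oxide in which C6 carries the bromine and a triple bond to N5; N5 bears a formal positive charge, and O8, bonded to N5, a formal negative one. Beside it stands `COC(=O)[C:1](=[O:4])C(F)(F)F`, a methyl ester whose carbon next to the ester carbonyl is C1, itself a carbonyl carbon with a double bond to O4. On the right stands `COC(=O)[C@:1]1(C(F)(F)F)[O:8][N:5]=[C:6](Br)[O:4]1`, one molecule with a five-membered ring that runs C1, O8, N5, C6, O4 and back to C1. Two bonds are new on the product side: C6-O4 joins the former carbonyl oxygen to the bromine-bearing carbon, and O8-C1 joins the oxygen of the nitrile oxide to the former carbonyl carbon. No bond is gone outright, and no atom leaves its partner. The triple bond C6-N5 is a double bond in the product, and O4-C1 drops to a single bond. N5 and O8 carry no formal charge in the product. C1 bears two ring oxygens and two carbon substituents, and the drawing gives it a defined configuration.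

One set of geometries, optimised at B3LYP-D3(BJ)/def2-SVP, serves both levels; by reaction energy is meant the difference between the separate, relaxed molecules of the two sides; the comparison is of electronic energies in the gas phase. For this step the calculation gives a reaction energy of -38.6 kcal/mol at B3LYP-D3(BJ)/def2-SVP and of -46.8 kcal/mol at ωB97M-V/def2-TZVP; that is a shift of -8.2 kcal/mol. Over 73 counted steps of this class, shifts run from -9.0 kcal/mol to -6.8 kcal/mol in eight cases of ten, with a median of -7.9 kcal/mol; this step, one of those counted, lies inside that span. As to a further step of the class, its reaction energy at B3LYP-D3(BJ)/def2-SVP less 7.9 kcal/mol stands for the one at ωB97M-V/def2-TZVP, with a margin of 1.1 kcal/mol (how far that span reaches from its median); the margin is on the shift between the two levels alone, not on how accurate either level is. For this step the rule yields -38.6 kcal/mol less 7.9 kcal/mol, that is -46.5 kcal/mol; at ωB97M-V/def2-TZVP the calculation gives -46.8 kcal/mol, 0.3 kcal/mol away, inside the margin.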